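Look at what the two paths share before you look at anything that separates them. Both start from the same two molecules. One is `C[N-:1][N+:8]#[C:4]C(F)(F)F`: N1 carries a methyl group and is bonded to N8, and N8 is bonded to C4, which carries the trifluoromethyl group. The other is `CC[C:3]#[CH:2]`, with a triple bond between C2, which holds a hydrogen, and C3, which holds the ethyl group. Both paths join N1 and C4 to the two triple-bonded carbons, and both end in a five-membered ring holding N1, N8, C4, C3 and C2.

Where, then, is the fork? It lies in which end meets which. On the substituted carbon at carbon path, C4-C3 forms and N1-C2 forms, giving `CC[c:3]1[cH:2][n:1](C)[n:8][c:4]1C(F)(F)F`, with the ethyl-bearing carbon bonded to the carbon that holds the trifluoromethyl group. On the substituted carbon at nitrogen path, C4-C2 forms and N1-C3 forms, giving `CC[c:3]1[cH:2][c:4](C(F)(F)F)[n:8][n:1]1C`, with the ethyl-bearing carbon bonded to N1.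

That leaves you with three questions. How far have the new bonds come at each transition state? How high is each barrier? And where do the two transition states differ?

Before you follow either path, one convention: by bond order is meant the Wiberg bond order in the IAO basis, by charge the IAO charge, at B3LYP-D3(BJ)/def2-SVP. On both paths the bond orders of N8-N1, C4-N8 and C3-C2 go down.

Take the substituted carbon at carbon path. At its transition state the reacting atoms form a ring of five atoms. How far have C4-C3 and N1-C2 come? C4-C3 has covered 17% of the way to its product bond order at the transition state of the substituted carbon at carbon path, and N1-C2 has covered 14% of the way to its product bond order.

Now turn to the substituted carbon at nitrogen path, whose reacting atoms again form a ring of five atoms at the transition state. What about C4-C2 and N1-C3 here? C4-C2 has covered 17% of the way to its product bond order at the transition state of the substituted carbon at nitrogen path, and N1-C3 has covered 11% of the way to its product bond order.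

How high are these two transition states? For the energies, barriers are counted from the separated molecules; unless something else is named they are given in electronic energy, in the gas phase, at ωB97M-V/def2-TZVP//B3LYP-D3(BJ)/def2-SVP. In the calculation, the barrier in electronic energy above the separated molecules at ωB97M-V/def2-TZVP//B3LYP-D3(BJ)/def2-SVP in the gas phase on the substituted carbon at carbon path, 9.0 kcal/mol, and that on the substituted carbon at nitrogen path, 8.0 kcal/mol, are about the same.

What is the gap between them? The barrier in electronic energy above the separated molecules at ωB97M-V/def2-TZVP//B3LYP-D3(BJ)/def2-SVP in the gas phase of the substituted carbon at nitrogen path and that of the substituted carbon at carbon path lie 1.0 kcal/mol apart, which counts as about the same.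

Which path, then? The substituted carbon at nitrogen path and the substituted carbon at carbon path lie too close to name a winner.

So what sets the two transition states apart? Start with their place along the path: the transition state is early in both paths. Next, ask about the pair of new bonds on one path: at the transition state of the substituted carbon at carbon path, C4-C3 and N1-C2 are about equally far along.

Now go through the charges, atom by atom. At C4, the charge on C4 at the transition state of the substituted carbon at carbon path, -0.08 e, and that at the transition state of the substituted carbon at nitrogen path, -0.07 e, are about the same. At N1, the charge on N1 at the transition state of the substituted carbon at nitrogen path, -0.19 e, is more negative than that at the transition state of the substituted carbon at carbon path, -0.16 e. And what do you find on the two triple-bonded carbons? The calculation shows a charge of -0.23 e on C2 at the transition state of the substituted carbon at carbon path and a charge of -0.03 e on C3. The other path has a charge of -0.25 e on C2 at the transition state of the substituted carbon at nitrogen path and a charge of 0.00 e on C3.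

What about the two products? The reaction energy in electronic energy between the separate, relaxed molecules of the two sides at ωB97M-V/def2-TZVP//B3LYP-D3(BJ)/def2-SVP in the gas phase on the substituted carbon at carbon path, -116.4 kcal/mol, is higher than that on the substituted carbon at nitrogen path, -118.5 kcal/mol.

One more pair of barriers remains for you to weigh: the barrier in electronic energy above the separated molecules at B3LYP-D3(BJ)/def2-SVP in the gas phase on the substituted carbon at carbon path, 4.1 kcal/mol, and that on the substituted carbon at nitrogen path, 3.5 kcal/mol, are about the same.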